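Look first at what the reacting atoms carry in `Fc1ccc([N:6]=[N+:9]=[N-:3])cc1.C/[CH:5]=[CH:1]/[N+](=O)[O-]>>C[C@@H:5]1[N:6](c2ccc(F)cc2)[N:9]=[N:3][C@H:1]1[N+](=O)[O-]`. N6 carries the fluorophenyl ring, N9 stands in the middle of the azide and N3 is its terminal nitrogen. On the alkene, C1 carries the nitro group and C5 carries the methyl group. Which bonds must form? N6-C5 and N3-C1 form, and C5-C1 and N6-N9 drop to single bonds. The product has a five-membered ring. As drawn, from left to right, this step is a 1,3-dipolar cycloaddition of an azide to an alkene.

What would you forecast from the structures alone? The forecaster reasoned that the nitro group would make the alkene electron-poor. It reasoned that the filled azide orbital would meet the empty alkene orbital, with the larger lobe on C5. It mistook N3 for the nucleophilic end, which in an azide is the substituted nitrogen, here N6, and so thought the matched pairing would be N3 with C5. On that mistaken premise, the forecaster judged the drawn pairing of N3 with C1 to be mismatched and expected a barrier above that of the alternative. The forecaster reasoned from the barriers it assumed for azide additions onto activated alkenes. For the overall energy, the forecaster reasoned that two strong carbon-nitrogen sigma bonds would outweigh the conjugation lost by the nitro group and the delocalization lost by the aryl azide.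

How high is the climb, then? Here the level is ωB97M-V/def2-TZVP//B3LYP-D3(BJ)/def2-SVP in the gas phase, energies are told in electronic energy and a barrier is measured from the separated molecules, save where something else is named. The calculation gives a barrier of 16.1 kcal/mol at ωB97M-V/def2-TZVP//B3LYP-D3(BJ)/def2-SVP in the gas phase, in electronic energy, above the separated molecules. As for that climb, the blind forecast of 21.0 kcal/mol for the barrier in electronic energy above the separated molecules at ωB97M-V/def2-TZVP//B3LYP-D3(BJ)/def2-SVP in the gas phase turned out 4.9 kcal/mol too high.

Where do you start counting? The minimum at the reactant end of the path is the complex of the two partners. Start from that complex and the same saddle point stands at a barrier of 21.9 kcal/mol at ωB97M-V/def2-TZVP//B3LYP-D3(BJ)/def2-SVP in the gas phase, in electronic energy, above the complex of the two partners. How far apart do the two zeros lie? Counted from the complex of the two partners the barrier in electronic energy at B3LYP-D3(BJ)/def2-SVP in the gas phase is 7.6 kcal/mol higher than counted from the separated molecules. Keep basis-set superposition in mind: with a double-zeta basis, partners that sit close use each other's basis functions, so the complex and the saddle point both come out a few kcal/mol too low relative to the separated molecules.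

Now keep the structures and change the level. Level after level on the same structures (the saddle point and the minima on both sides, from B3LYP-D3(BJ)/def2-SVP), the barrier in electronic energy above the separated molecules in the gas phase reads 11.4 kcal/mol at B3LYP-D3(BJ)/def2-SVP, 9.9 kcal/mol at B3LYP-D3(BJ)/6-31G(d), 15.5 kcal/mol at B3LYP-D3(BJ)/def2-TZVP, 14.8 kcal/mol at ωB97X-D/def2-SVP and 16.1 kcal/mol at ωB97M-V/def2-TZVP. You can also set each level against the one that supplied the geometry. From B3LYP-D3(BJ)/def2-SVP to B3LYP-D3(BJ)/6-31G(d)//B3LYP-D3(BJ)/def2-SVP the barrier, counted from the separated molecules, falls by 1.5 kcal/mol; both barriers are in electronic energy in the gas phase. Then, from B3LYP-D3(BJ)/def2-SVP to B3LYP-D3(BJ)/def2-TZVP//B3LYP-D3(BJ)/def2-SVP the barrier, counted from the separated molecules, rises by 4.1 kcal/mol; both barriers are in electronic energy in the gas phase. Finally, from B3LYP-D3(BJ)/def2-SVP to ωB97X-D/def2-SVP//B3LYP-D3(BJ)/def2-SVP the barrier, counted from the separated molecules, rises by 3.4 kcal/mol; both barriers are in electronic energy in the gas phase.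

Where does the step lead? It leads to the product, `C[C@H]1[C@H]([N+](=O)[O-])N=NN1c1ccc(F)cc1`. The path ends with a -21.8 kcal/mol reaction energy at ωB97M-V/def2-TZVP//B3LYP-D3(BJ)/def2-SVP in the gas phase, in electronic energy, between the minima at the two ends of the path. The geometry's own level gives a -16.8 kcal/mol reaction energy at B3LYP-D3(BJ)/def2-SVP in the gas phase, in electronic energy, between the minima at the two ends of the path. The two sides show a -27.5 kcal/mol reaction energy at ωB97M-V/def2-TZVP//B3LYP-D3(BJ)/def2-SVP in the gas phase, in electronic energy, between the separate, relaxed molecules of the two sides. The blind forecast of -28.0 kcal/mol for the reaction energy in electronic energy between the separate, relaxed molecules of the two sides at ωB97M-V/def2-TZVP//B3LYP-D3(BJ)/def2-SVP in the gas phase turned out 0.5 kcal/mol too low, which counts as a hit.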